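`C[Si](C)(C)O[C:4]1=[CH:8][C@@H:5](C)[S:1](=O)(=O)[CH2:7]1>>C[Si](C)(C)O[C:4](/[CH:8]=[CH:5]/C)=[CH2:7].O=[S:1]=O`

`C[C:4]1=[CH:8][C@@H:5](C)[S:1](=O)(=O)[CH2:7]1>>C[C:4](/[CH:8]=[CH:5]/C)=[CH2:7].O=[S:1]=O`

The pair shown is made of two reactions of a single class: each time, from left to right as drawn, a cheletropic loss of sulfur dioxide from a 3-sulfolene to a diene.

What the trimethylsiloxy member and the methyl member share is their frame. Each left-hand side is one molecule, a five-membered ring with a sulfur atom in it that bears two oxygens. Around that ring, S1 is bonded to C5, C5 to C8, C8 to C4, C4 to C7 and C7 back to S1; C8 and C4 are joined by a double bond, and C5 carries a methyl group. Each right-hand side is two molecules: sulfur dioxide, which holds S1, and an open-chain diene with the carbon chain C7, C4, C8, C5. Two bonds break in both members: C5-S1 and C7-S1. C5-C8 and C4-C7 rise to double bonds, and C8-C4 drops to a single bond. No new bond joins atoms that stand apart on the left-hand side. The one group that is changed stands on C4: the trimethylsiloxy member has an oxygen there, bearing a silicon with three methyl groups, and the methyl member has a methyl group. C4 is itself an atom whose bonds change. On the left-hand side it is the ring atom next to C7, whose bond to S1 breaks; on the right-hand side it is the inner diene carbon between C7 and C8.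

A reaction energy is, for both members, the difference between the separate, relaxed molecules of the two sides, left-hand side subtracted from right-hand side; neither the kind of energy nor the medium changes: each number is an electronic reaction energy in the gas phase; at neither level is a structure relaxed again: reactants and products stand as optimised at B3LYP-D3(BJ)/def2-SVP; lower means further towards the negative; at 1.0 kcal/mol or less apart, two reaction energies are too close to call.

At B3LYP-D3(BJ)/def2-SVP the reaction energy of the trimethylsiloxy member is 8.6 kcal/mol and that of the methyl member 9.0 kcal/mol; with a difference of 0.4 kcal/mol no lower member is named.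

Taken at B3LYP-D3(BJ)/def2-TZVP, the reaction energy is 11.5 kcal/mol in the trimethylsiloxy member's case and 13.2 kcal/mol in the methyl member's: the trimethylsiloxy member is lower in reaction energy by 1.7 kcal/mol.

Run the methyl member's reaction forwards and the trimethylsiloxy member's backwards, on paper: the energy of that exchange is the methyl member's reaction energy less the trimethylsiloxy member's.

The step from B3LYP-D3(BJ)/def2-SVP to B3LYP-D3(BJ)/def2-TZVP changes the reaction energy of the trimethylsiloxy member by +2.9 kcal/mol and that of the methyl member by +4.2 kcal/mol: the difference goes from +0.4 kcal/mol to +1.7 kcal/mol, a change of 1.3 kcal/mol.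

In this class, where 438 pairs of 294 reactions are counted, by size, reaction energies shift by 4.2 kcal/mol in the median and differences change by 0.6 kcal/mol; eight in ten differences change by no more than 1.3 kcal/mol; ranking is possible at B3LYP-D3(BJ)/def2-SVP for 330 pairs: at B3LYP-D3(BJ)/def2-TZVP the ranking comes out the same in 299, opposite in none, too close to call in 31; this pair was itself counted for the class.

For a pair of the class that was not counted, the difference at B3LYP-D3(BJ)/def2-SVP is kept as the estimate at B3LYP-D3(BJ)/def2-TZVP, with 1.3 kcal/mol either way covering eight cases out of ten; in 299 of the 330 ranked pairs the lower member stays the same; a difference changes by 0.6 kcal/mol in the median, a reaction energy on its own shifts by 4.2 kcal/mol: at least twice as much; what is measured is the change of level, not the error of either level.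

This pair: a change of 1.3 kcal/mol in the difference, within the 1.3 kcal/mol that covers eight pairs in ten; at B3LYP-D3(BJ)/def2-SVP no lower member can be named, while at B3LYP-D3(BJ)/def2-TZVP the trimethylsiloxy member lies lower.

How often such an estimate holds was counted on some computed cases of the class; for further cases it may hold less often.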